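What exactly changes in this step, and what do I keep in mind for its barrier?

Let us begin with the groups at the reacting atoms, as drawn: `Clc1ccc([N:2]=[N+:9]=[N-:4])cc1.C[C:1]#[C:7]C=O>>C[c:1]1[n:4][n:9][n:2](-c2ccc(Cl)cc2)[c:7]1C=O`.

The step drawn here, read from left to right, is a 1,3-dipolar cycloaddition of an azide to an alkyne.

Take the azide. Its three nitrogens form a chain, N2, N9, N4. N2 carries a phenyl ring with a chlorine para to it, N9 in the middle has a formal positive charge, and N4 at the free end has a formal negative charge.

Now the alkyne, with four carbons in its chain. A triple bond joins C1 and C7. C1 carries a methyl group, and C7 carries a formyl group, the aldehyde carbon with its oxygen. Neither alkyne carbon bears a hydrogen.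

Two bonds form. N2-C7 joins the nitrogen bearing the aryl ring to the carbon bearing the formyl group. N4-C1 joins the free end of the azide to the carbon bearing the methyl group.

The two molecules become one, and every atom of both stands in the product. Its new ring has five atoms, three nitrogens in a row and two carbons, and the drawing of the product has no formal charges. The aryl ring and the formyl group stand on neighbouring ring atoms.

The zero of every barrier is the separated molecules; every structure stays as optimised in the gas phase; a solvent model changes the energy alone; one level serves throughout, B3LYP-D3(BJ)/def2-SVP, and the energies are electronic. For this step the calculation gives a barrier of 15.1 kcal/mol in a conductor-like polarizable continuum model of acetonitrile and of 14.4 kcal/mol in the SMD (solvation model based on density) continuum model of acetonitrile: the change of model shifts the barrier by -0.7 kcal/mol. Looking at all 465 counted steps of this class, the same change of model shifts the barrier by -1.1 kcal/mol in the median, and by -1.3 kcal/mol to -0.8 kcal/mol in eight of ten; this step belongs to those counted and lies above that span. For a further step that belongs to this class, the barrier in the SMD model of acetonitrile is estimated as the one in the conductor-like model of acetonitrile less 1.1 kcal/mol; the margin on that is 0.3 kcal/mol, the span's greatest distance from the median; the margin tells how well the one model's barrier can stand in for the other's, nothing on either model's accuracy. On the present step 15.1 kcal/mol less 1.1 kcal/mol comes out at 14.0 kcal/mol, beside 14.4 kcal/mol computed in the SMD model of acetonitrile; the two lie 0.4 kcal/mol apart, outside the margin; the barrier in the conductor-like model of acetonitrile, left as it is, lies 0.7 kcal/mol from the value computed in the SMD model of acetonitrile.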